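The forecaster thought first of the ester group on the five-membered ring and of the hydrogen on the neighbouring ring carbon. It had these structures before it: `n1c2c(n(c1)[C@H]1[C@@H:6](C#N)[C@@H:9]([C@@H](CO)O1)[O:4][C:2](=[O:8])C)ncnc2N>>C[C:2]([OH:8])=[O:4].c1nc2c(ncnc2N)n1[C@H]1[C:6](C#N)=[CH:9][C@@H](CO)O1`. Read left to right, the step is a loss of acetic acid from an acetate.

What can be read off the drawing? The acetate sits on C9 through O4. C6 is the ring neighbour of C9 and carries the cyano group and H6. On the right of the arrow, O8-H6 forms, O4-C9 breaks and C6-H6 breaks. C9-C6 becomes a double bond in the ring. In the acetic acid, C2-O8 turns into a single bond and C2-O4 becomes a double bond. Two questions follow: what is the barrier, and where does H6 sit between C6 and O8 in the transition structure?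

The forecaster reasoned that the cyano group on C6 should make H6 markedly more acidic. It argued that this group should favour easier proton transfer. The forecaster thought that positive charge on C9 would be costly in the gas phase. It reasoned that the ring oxygen and the cyano group should both withdraw electrons from C9. It expected the two effects to oppose each other, and it concluded that the net change in the barrier should be slight. For the geometry, the forecaster expected H6 to be in flight at the saddle point. It expected the acidifying cyano group to place H6 somewhat nearer O8. It pictured C6-H6 as stretched.

Those are arguments, and what has to be known now is the energy. Behind both geometries and energies stands OrbMol v2, which is a neural network potential. The potential was built to copy ωB97M-V in def2-TZVPD. Each electronic energy carries a correction from a small network taught on like steps at the potential's target DFT level. Numbers mean gas-phase electronic energy, measured from the reactant-side minimum.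

How high, then, is the climb? The reactant faces an activation barrier of 40.7 kcal/mol. The blind guess of 44.0 kcal/mol for the barrier came out 3.3 kcal/mol too high. And what is the balance between the two sides of the step? The computation returns a reaction energy that comes to 7.7 kcal/mol between the path's two minima, where the products stay together as one complex. The path was followed from a single initial conformer.

Next comes the geometry of the carbon-oxygen bond that breaks. The optimised structures have O4-C9 at 1.43 Å at the path's start and O4-C9 at 1.82 Å at the saddle point. A length is one measure, and bond order is another: Wiberg bond orders are those of GFN2-xTB. For that same bond the computed value is O4-C9 with a bond order of 0.49 in the transition state. Around the ester carbon stand C2-O8 with a bond order of 1.40 and C2-O4 with a bond order of 1.46. The ring carbons answer with C9-C6 with a bond order of 1.22.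

And H6, the atom in question? It sits between C6-H6 with a bond order of 0.33 and O8-H6 with a bond order of 0.49. What remains are the two lengths at H6. On the carbon side stand C6-H6 at 1.09 Å at the path's reactant end and C6-H6 at 1.45 Å in the transition structure. The guess of 1.36 Å for C6-H6 lay 0.09 Å too short. On the oxygen side stand O8-H6 at 1.17 Å at the transition state and O8-H6 at 0.97 Å in the path's last minimum. The blind guess of 1.25 Å for O8-H6 in the transition state proved 0.08 Å too long. Zero-point energy is left out of the electronic energies, and a hydrogen moves in this step.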